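`O=[S:4]1(=O)[CH2:7][CH:9]=[CH:5][C:2](Oc2ccccc2)=[CH:3][CH2:8]1`

Take the bonds C7-S4 and C8-S4 and hold them against the reaction as drawn: `O=[S:4]1(=O)[CH2:7][CH:9]=[CH:5][C:2](Oc2ccccc2)=[CH:3][CH2:8]1>>O=[S:4]=O.c1ccc(O/[C:2](=[CH:5]/[CH:9]=[CH2:7])[CH:3]=[CH2:8])cc1`. As drawn, from left to right, this step is a cheletropic loss of sulfur dioxide from a 2,7-dihydrothiepine 1,1-dioxide to a hexa-1,3,5-triene whose middle double bond is cis along the chain. What do you have on the left? You have a seven-membered ring of one sulfur atom and six carbons, with two double bonds in it. S4 carries two oxygens and is bonded to the methylene carbons C7 and C8. Walk round from C7 and you meet C9, C5, C2, C3 and then C8. The double bonds are C9-C5 and C2-C3. C9, C5 and C3 each carry one hydrogen, and C2 carries the phenoxy group through its oxygen. Which bonds have to break? C7-S4 and C8-S4 both break, and S4 leaves with its two oxygens as sulfur dioxide. Which bonds have to be made? No pair of atoms that were apart gets a new bond; you redraw the double bonds between carbons that are already joined. C7-C9, C5-C2 and C3-C8 each rise to a double bond, and C9-C5 and C2-C3 each drop to a single bond. C7 and C8 are now the two ends of the open chain, each a terminal methylene carbon. On geometries from B3LYP-D3(BJ)/def2-SVP throughout: electronic energies in the gas phase, with barriers from the reactant at its lowest located minimum. This step's barrier reads 19.2 kcal/mol at B3LYP-D3(BJ)/def2-SVP and 36.2 kcal/mol at ωB97M-V/def2-TZVP, a move by +17.0 kcal/mol. That move has a median of +16.9 kcal/mol in its class (137 steps computed alike) and runs from +16.2 kcal/mol to +17.3 kcal/mol in eight of ten: this step lies inside that span. The class's median added to the barrier at B3LYP-D3(BJ)/def2-SVP estimates the barrier at ωB97M-V/def2-TZVP for a next step computed alike, 0.7 kcal/mol being the allowance: among the steps counted the allowance covered eight of ten or more. Taken as it is, this step's barrier at B3LYP-D3(BJ)/def2-SVP misses the one at ωB97M-V/def2-TZVP by 17.0 kcal/mol; the median puts the sum at 36.1 kcal/mol, a distance of 0.1 kcal/mol: within the allowance. This step is one of the 137 steps counted.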